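Student: How much does a barrier differ when the same saddle point is taken to other levels of theory?

Tutor: Let us take one step as drawn, `c1ccc([C:2]#[N+:8][S-:6])cc1.c1csc([CH:7]=[CH2:1])c1>>c1ccc([C:2]2=[N:8][S:6][CH2:1][C@H:7]2c2cccs2)cc1`. In the left-hand molecule, C2 carries a phenyl ring and is joined to N8, and N8 is joined to S6; the formal charges are plus on N8 and minus on S6. In the alkene, C7 carries a thiophene ring, and its partner C1 is the methylene end of the double bond. Now read across to the right. Two bonds form, C2-C7 and S6-C1, and these close a five-membered ring of C2, N8, S6, C1 and C7. C7-C1 drops to a single bond. C2-N8 is drawn triple on the left and double on the right.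

The step drawn here, read from left to right, is a 1,3-dipolar cycloaddition of a nitrile sulfide to an alkene.

The saddle point and the minima on both sides were optimised at B3LYP-D3(BJ)/def2-SVP, and each other level here is a single point on those geometries. Two questions are open. How high is the barrier at each level, and what reaction energy goes with it?

Start with the level of the geometries, and note that what follows is electronic energy at B3LYP-D3(BJ)/def2-SVP in the gas phase, with each barrier counted from the separated molecules, wherever nothing else is named. The step has a barrier that comes to 3.6 kcal/mol in electronic energy above the separated molecules at B3LYP-D3(BJ)/def2-SVP in the gas phase. Beside it stands a reaction energy that comes to -40.8 kcal/mol in electronic energy between the separate, relaxed molecules of the two sides at B3LYP-D3(BJ)/def2-SVP in the gas phase.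

Now keep the basis set and change the functional, to PBE0-D3(BJ)/def2-SVP. On those geometries the calculation arrives at a barrier that comes to 2.2 kcal/mol in electronic energy above the separated molecules at PBE0-D3(BJ)/def2-SVP//B3LYP-D3(BJ)/def2-SVP in the gas phase. The step also has a reaction energy that comes to -50.1 kcal/mol in electronic energy between the separate, relaxed molecules of the two sides at PBE0-D3(BJ)/def2-SVP//B3LYP-D3(BJ)/def2-SVP in the gas phase. As for the shift, going from B3LYP-D3(BJ)/def2-SVP to PBE0-D3(BJ)/def2-SVP//B3LYP-D3(BJ)/def2-SVP, in electronic energy in the gas phase, lowers the barrier, counted from the separated molecules, by 1.4 kcal/mol.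

A third functional on that basis set gives the level ωB97X-D/def2-SVP. On the same geometries the step has a barrier that comes to 6.9 kcal/mol in electronic energy above the separated molecules at ωB97X-D/def2-SVP//B3LYP-D3(BJ)/def2-SVP in the gas phase. With it comes a reaction energy that comes to -48.7 kcal/mol in electronic energy between the separate, relaxed molecules of the two sides at ωB97X-D/def2-SVP//B3LYP-D3(BJ)/def2-SVP in the gas phase. The shift is plain too: going from B3LYP-D3(BJ)/def2-SVP to ωB97X-D/def2-SVP//B3LYP-D3(BJ)/def2-SVP, in electronic energy in the gas phase, raises the barrier, counted from the separated molecules, by 3.3 kcal/mol.

Now hold that functional and change the basis set, which brings us to ωB97X-D/def2-TZVP. What does the saddle point come to there? Once more on those geometries, the step has a barrier that comes to 9.8 kcal/mol in electronic energy above the separated molecules at ωB97X-D/def2-TZVP//B3LYP-D3(BJ)/def2-SVP in the gas phase. The two sides are separated by a reaction energy that comes to -45.9 kcal/mol in electronic energy between the separate, relaxed molecules of the two sides at ωB97X-D/def2-TZVP//B3LYP-D3(BJ)/def2-SVP in the gas phase. Finally, going from B3LYP-D3(BJ)/def2-SVP to ωB97X-D/def2-TZVP//B3LYP-D3(BJ)/def2-SVP, in electronic energy in the gas phase, raises the barrier, counted from the separated molecules, by 6.2 kcal/mol.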